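What has to be known before anyone quotes a barrier for this step? Start with the drawing: `Cl[C:7]1=[CH:1][C@H:3]2CC[C@@H:4]1[C:2]2=[O:8]>>[O+:8]#[C-:2].Cl[C:7]1=[CH:4]CC[CH:3]=[CH:1]1`. In `[O:8]=[C:2]1[C@H:4]2CC[C@@H:3]1[CH:1]=[C:7]2Cl` the carbonyl carbon C2 bridges C3 and C4, and each of those two carbons bears one hydrogen. A chain of two methylene groups joins C3 and C4 as well. C3 is also bonded to C1, which bears a hydrogen and is doubly bonded to C7. C7 bears the chlorine. The chlorine's carbon, C7, is bonded directly to C4 and reaches C3 only through C1.

Two bonds must break, C3-C2 and C4-C2, and C2 leaves with O8 as carbon monoxide, `[C-]#[O+]`. In the ring left behind, `Cl[C:7]1=[CH:4]CC[CH:3]=[CH:1]1`, C3-C1 rises to a double bond, C7-C4 rises to a double bond, and C1-C7 drops to a single bond, while in the carbon monoxide C2-O8 rises to a triple bond.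

How high is the saddle point of this step, and what exactly does a quoted height count? A height needs stated terms. Unless something else is named, an energy here is an electronic energy at ωB97M-V/def2-TZVP on geometries from B3LYP-D3(BJ)/def2-SVP in the gas phase, and a barrier is counted from the reactant at its lowest located minimum. On those terms, the calculation finds a barrier in electronic energy above the reactant at its lowest located minimum at ωB97M-V/def2-TZVP//B3LYP-D3(BJ)/def2-SVP in the gas phase that comes to 36.8 kcal/mol.

Is that bare electronic figure the only one a careful reader needs? Bring in the zero-point energy, and the step shows a barrier in electronic energy with zero-point energy above the reactant at its lowest located minimum at ωB97M-V/def2-TZVP//B3LYP-D3(BJ)/def2-SVP in the gas phase that comes to 34.3 kcal/mol. What of the enthalpy? Here the computed step has a barrier in enthalpy above the reactant at its lowest located minimum at ωB97M-V/def2-TZVP//B3LYP-D3(BJ)/def2-SVP in the gas phase that comes to 34.7 kcal/mol. And the free energy? The calculation arrives at a barrier in free energy (harmonic, 1 atm) above the reactant at its lowest located minimum at ωB97M-V/def2-TZVP//B3LYP-D3(BJ)/def2-SVP in the gas phase that comes to 33.7 kcal/mol. For comparison, going from electronic energy to free energy (harmonic, 1 atm) at B3LYP-D3(BJ)/def2-SVP in the gas phase lowers the barrier, counted from the reactant at its lowest located minimum, by 3.1 kcal/mol.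

Does the handling of the low modes need checking too? A second treatment of them yields a barrier in free energy (low modes after Grimme, 1 atm) above the reactant at its lowest located minimum at ωB97M-V/def2-TZVP//B3LYP-D3(BJ)/def2-SVP in the gas phase that comes to 33.8 kcal/mol.

One assumption is still unexamined. The standard state names the concentration or pressure to which a free energy refers each species. Taking the other standard state, the calculation yields a barrier in free energy (harmonic, 1 M) above the reactant at its lowest located minimum at ωB97M-V/def2-TZVP//B3LYP-D3(BJ)/def2-SVP in the gas phase that comes to 33.7 kcal/mol. With the second treatment of the low modes, the same state carries a barrier in free energy (low modes after Grimme, 1 M) above the reactant at its lowest located minimum at ωB97M-V/def2-TZVP//B3LYP-D3(BJ)/def2-SVP in the gas phase that comes to 33.8 kcal/mol.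

Now keep the structures fixed and change only the level: how far does the barrier move? With the saddle point and the minima on both sides kept as optimised at B3LYP-D3(BJ)/def2-SVP, the barrier in electronic energy above the reactant at its lowest located minimum in the gas phase comes to 33.4 kcal/mol at B3LYP-D3(BJ)/def2-SVP, 32.3 kcal/mol at B3LYP/6-31G(d), 41.0 kcal/mol at ωB97X-D/def2-SVP and 36.8 kcal/mol at ωB97M-V/def2-TZVP. Against the level of the geometries themselves, in electronic energy in the gas phase, the change from B3LYP-D3(BJ)/def2-SVP to ωB97X-D/def2-SVP//B3LYP-D3(BJ)/def2-SVP raises the barrier, counted from the reactant at its lowest located minimum, by 7.7 kcal/mol.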